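The bonds at issue in `CC(=O)[C@@:5]1(C(F)(F)F)[CH2:8][C:1](=O)[O:6]1>>CC(=O)[C:5](C(F)(F)F)=[O:6].O=[C:1]=[CH2:8]` are C8-C5 and O6-C1, and both break. C8-C1 rises to a double bond, and C5-O6 rises to a double bond. The reactant holds a four-membered ring, and one ring carbon bears an acetyl group and a trifluoromethyl group; the carbonyl compound on the right keeps both groups. The step drawn here, read from left to right, is a [2+2] cycloreversion of a beta-lactone to a ketene and a carbonyl compound.

Between the two ends of this step lies one saddle point. How high is it? And what becomes of that height when the kind of energy, the level of theory or the medium changes? One saddle point carries several correct barriers, and each figure has to be read together with its conditions.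

For a starting figure, what follows is electronic energy at ωB97M-V/def2-TZVP on geometries from B3LYP-D3(BJ)/def2-SVP in the gas phase wherever nothing else is named, with each barrier counted from the reactant at its lowest located minimum. The calculation places the saddle point at a 51.8 kcal/mol barrier in electronic energy above the reactant at its lowest located minimum at ωB97M-V/def2-TZVP//B3LYP-D3(BJ)/def2-SVP in the gas phase. The other kinds of energy now come in turn.

The first of these puts the step at a 48.5 kcal/mol barrier in electronic energy with zero-point energy above the reactant at its lowest located minimum at ωB97M-V/def2-TZVP//B3LYP-D3(BJ)/def2-SVP in the gas phase. Enthalpy is the next kind. The enthalpy of activation is the difference in enthalpy between the transition state and the reactant, with thermal heat content included. For this step the climb comes out as a 48.9 kcal/mol barrier in enthalpy above the reactant at its lowest located minimum at ωB97M-V/def2-TZVP//B3LYP-D3(BJ)/def2-SVP in the gas phase. Free energy comes next, with every vibration treated harmonically. Here the calculation arrives at a 48.6 kcal/mol barrier in free energy (harmonic, 1 atm) above the reactant at its lowest located minimum at ωB97M-V/def2-TZVP//B3LYP-D3(BJ)/def2-SVP in the gas phase. Next is the treatment of the low modes. The saddle point now lies at a 48.3 kcal/mol barrier in free energy (low modes after Grimme, 1 atm) above the reactant at its lowest located minimum at ωB97M-V/def2-TZVP//B3LYP-D3(BJ)/def2-SVP in the gas phase. Last among these settings is the standard state. The saddle point then lies at a 48.6 kcal/mol barrier in free energy (harmonic, 1 M) above the reactant at its lowest located minimum at ωB97M-V/def2-TZVP//B3LYP-D3(BJ)/def2-SVP in the gas phase and at a 48.3 kcal/mol barrier in free energy (low modes after Grimme, 1 M) above the reactant at its lowest located minimum at ωB97M-V/def2-TZVP//B3LYP-D3(BJ)/def2-SVP in the gas phase.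

The geometries now stay as they are, and only the method of the energy evaluation varies. On the geometries optimised at B3LYP-D3(BJ)/def2-SVP, the saddle point's and those of the minima on both sides, the barrier in electronic energy above the reactant at its lowest located minimum in the gas phase comes to 51.7 kcal/mol at B3LYP-D3(BJ)/def2-SVP, 46.8 kcal/mol at B3LYP-D3(BJ)/def2-TZVP, 56.2 kcal/mol at M06-2X/6-31G(d), 56.5 kcal/mol at PBE0-D3(BJ)/def2-SVP and 51.8 kcal/mol at ωB97M-V/def2-TZVP. Each value can also be set against the one at the level of the geometries. Going from B3LYP-D3(BJ)/def2-SVP to B3LYP-D3(BJ)/def2-TZVP//B3LYP-D3(BJ)/def2-SVP, in electronic energy in the gas phase, lowers the barrier, counted from the reactant at its lowest located minimum, by 4.9 kcal/mol, and going from B3LYP-D3(BJ)/def2-SVP to M06-2X/6-31G(d)//B3LYP-D3(BJ)/def2-SVP, in electronic energy in the gas phase, raises the barrier, counted from the reactant at its lowest located minimum, by 4.5 kcal/mol. Likewise, going from B3LYP-D3(BJ)/def2-SVP to PBE0-D3(BJ)/def2-SVP//B3LYP-D3(BJ)/def2-SVP, in electronic energy in the gas phase, raises the barrier, counted from the reactant at its lowest located minimum, by 4.8 kcal/mol.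

Last come continuum media, two models for each of two solvents, applied at the level of the geometries. Going from the gas phase to a conductor-like polarizable continuum model of acetonitrile at B3LYP-D3(BJ)/def2-SVP, in electronic energy, lowers the barrier, counted from the reactant at its lowest located minimum, by 3.3 kcal/mol, and going from the gas phase to the SMD (solvation model based on density) continuum model of acetonitrile at B3LYP-D3(BJ)/def2-SVP, in electronic energy, lowers the barrier, counted from the reactant at its lowest located minimum, by 2.6 kcal/mol. The second solvent gives a further pair. Going from the gas phase to a conductor-like polarizable continuum model of toluene at B3LYP-D3(BJ)/def2-SVP, in electronic energy, lowers the barrier, counted from the reactant at its lowest located minimum, by 1.7 kcal/mol, and going from the gas phase to the SMD (solvation model based on density) continuum model of toluene at B3LYP-D3(BJ)/def2-SVP, in electronic energy, lowers the barrier, counted from the reactant at its lowest located minimum, by 1.1 kcal/mol.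

The path ends in `CC(=O)C(=O)C(F)(F)F` and `C=C=O`. Its end point carries a reaction energy of 35.9 kcal/mol in electronic energy between the minima at the two ends of the path at ωB97M-V/def2-TZVP//B3LYP-D3(BJ)/def2-SVP in the gas phase. Beside it stands a reaction energy of 33.6 kcal/mol in electronic energy between the minima at the two ends of the path at B3LYP-D3(BJ)/def2-SVP in the gas phase.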